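Which bonds have to be made and broken in `c1ccc(O[C:8](/[CH:7]=[CH:2]\[CH:1]=[CH2:6])=[CH2:5])cc1>>c1ccc(O[C:8]2=[CH:7][CH:2]=[CH:1][CH2:6][CH2:5]2)cc1`? The step drawn here, read from left to right, is a 6 pi electrocyclic ring closure.

What has to be made? One new bond forms, C6-C5, and it joins the two methylene ends of the open carbon chain. Nothing has to be broken outright. No atom leaves the molecule, and reactant and product are isomers.

What is the reactant? It is a phenyl ether of a conjugated triene. Its six-carbon chain runs C5, C8, C7, C2, C1, C6. Double bonds stand at C8-C5, C2-C7 and C6-C1, and the links between them, C7-C8 and C1-C2, are drawn single. The inner double bond, C2-C7, is drawn cis.

What becomes of those bonds? C8-C5 drops to a single bond. C2-C7 drops to a single bond. C6-C1 drops to a single bond. C7-C8 rises to a double bond, and C1-C2 rises to a double bond. The chain thus goes from three double bonds to two, and the third pair of electrons is now found in the new carbon-carbon single bond.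

What is the product? It is a cyclohexadiene carrying a phenoxy group. Its ring holds six carbons, in the order C8, C7, C2, C1, C6, C5, and C6-C5 closes it. The two ring double bonds, C7-C8 and C1-C2, are linked through the single bond C2-C7. C5 and C6 are now neighbouring ring methylene groups.

What does the step bear at its reacting atoms? The two carbons of the new bond are plain methylene ends, and each bears two hydrogens and no other group. The one substituent on the whole chain is the phenoxy group on C8, the carbon right next to C5. C8 has no hydrogen. C7, C2 and C1 bear one hydrogen each.

Does the phenoxy group itself change? Its oxygen stays bonded to C8 on both sides of the arrow, and in the product it sits on the ring double bond C7-C8. None of the bonds of the phenyl ring stands among those that change.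

At B3LYP-D3(BJ)/def2-SVP in the gas phase: electronic energies, counted from the minimum at the reactant end of the path; a bond's progress is the share made of its change in Wiberg bond order between the path's two ends. The step has a barrier of 19.9 kcal/mol and a reaction energy of -26.0 kcal/mol. The saddle point in numbers: C6-C5 2.27 Å (bond order 0.43).

There the forming bond has come 41% of its way; in its class, 174 steps computed alike, the median is 40% and eight of ten lie between 37% and 41%: this step lies at the upper edge of that span, within a point of its end. Halved at the median of their reaction energies, -22.7 kcal/mol, these steps show a median of 41% at the saddle points of the more downhill half and of 39% in the other half: 2 points apart, the more downhill half the further along, but step by step the tie is weak (a correlation of -0.45 between reaction energy and progress; short of -0.50): in this class the two halves do not part clearly; this step is of the more downhill half. Three classes, computed alike and ordered by their median reaction energies, each with that median and, behind it, the median of how far the bonds have come at its saddle points: a 1,3-dipolar cycloaddition of a nitrile imine to an alkyne, 149 steps: -107.9 kcal/mol, 15%; this step's class, 174 steps: -22.7 kcal/mol, 40%; a loss of carbon dioxide from a 1,3,4-oxathiazol-2-one to a nitrile sulfide, 44 steps: +8.6 kcal/mol, 62%. A next step of this step's class has 3 points to allow for around the class's median: eight of ten or more of its steps keep within that.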